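`CCO/[C:3](=[CH:5]/[O:2][C:4](C)=O)[C:9](C)=[O:6]`

The bond O6-C4 has to form and the bond O2-C4 has to break in `CCO/[C:3](=[CH:5]/[O:2][C:4](C)=O)[C:9](C)=[O:6]>>CCO/[C:3]([CH:5]=[O:2])=[C:9](\C)[O:6][C:4](C)=O`. C4 keeps its methyl group and its carbonyl oxygen on both sides, so this carbon passes from O2 to O6 with its substituents intact. The drawing demands more than that. C3-C5 drops to a single bond, C9-C3 rises to a double bond, C5-O2 rises to a double bond, and O6-C9 drops to a single bond. C3 carries the ethoxy group on both sides.

As drawn, from left to right, this step is a 1,5-shift of an acyl group between the two oxygens of an enol ester of a 1,3-dicarbonyl compound.

How high is the barrier of this step? A careful reader asks what that question needs before it has an answer. Which kind of energy is meant? From which starting point does the count begin? The level here is ωB97M-V/def2-TZVP//B3LYP-D3(BJ)/def2-SVP in the gas phase and the kind of energy electronic energy, save where another is named; a barrier is measured from the reactant at its lowest located minimum. On that footing, the calculation arrives at a barrier above the reactant at its lowest located minimum, in electronic energy at ωB97M-V/def2-TZVP//B3LYP-D3(BJ)/def2-SVP in the gas phase that comes to 19.4 kcal/mol.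

What becomes of that figure once the vibrations enter at their zero point? With zero-point energy included, the step has a barrier above the reactant at its lowest located minimum, in electronic energy with zero-point energy at ωB97M-V/def2-TZVP//B3LYP-D3(BJ)/def2-SVP in the gas phase that comes to 18.9 kcal/mol. As a shift, the barrier, counted from the reactant at its lowest located minimum, moves by 0.5 kcal/mol, which counts as about the same, when electronic energy with zero-point energy takes the place of electronic energy at B3LYP-D3(BJ)/def2-SVP in the gas phase.

Enthalpy is the next thing to ask about. The enthalpy of activation is the heat that must go in at constant pressure to carry the reactant to the transition state. For this step, the computed value is a barrier above the reactant at its lowest located minimum, in enthalpy at ωB97M-V/def2-TZVP//B3LYP-D3(BJ)/def2-SVP in the gas phase that comes to 18.1 kcal/mol. Seen as a shift, the barrier, counted from the reactant at its lowest located minimum, falls by 1.3 kcal/mol when enthalpy takes the place of electronic energy at B3LYP-D3(BJ)/def2-SVP in the gas phase.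

And the free energy, which is the quantity a rate is usually discussed in? Taken with harmonic vibrations, the step shows a barrier above the reactant at its lowest located minimum, in free energy (harmonic, 1 atm) at ωB97M-V/def2-TZVP//B3LYP-D3(BJ)/def2-SVP in the gas phase that comes to 21.6 kcal/mol. Expressed as a shift, the barrier, counted from the reactant at its lowest located minimum, rises by 2.2 kcal/mol when free energy (harmonic, 1 atm) takes the place of electronic energy at B3LYP-D3(BJ)/def2-SVP in the gas phase.

Can the low modes be left harmonic without a check? Treating them separately, the calculation reaches a barrier above the reactant at its lowest located minimum, in free energy (low modes after Grimme, 1 atm) at ωB97M-V/def2-TZVP//B3LYP-D3(BJ)/def2-SVP in the gas phase that comes to 20.4 kcal/mol.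

One choice remains within the free energy: which standard state applies? The harmonic treatment on the other standard state yields a barrier above the reactant at its lowest located minimum, in free energy (harmonic, 1 M) at ωB97M-V/def2-TZVP//B3LYP-D3(BJ)/def2-SVP in the gas phase that comes to 21.6 kcal/mol. The same standard state with the treated low modes yields a barrier above the reactant at its lowest located minimum, in free energy (low modes after Grimme, 1 M) at ωB97M-V/def2-TZVP//B3LYP-D3(BJ)/def2-SVP in the gas phase that comes to 20.4 kcal/mol.

From where has all of this been counted? Every figure so far starts at the reactant at its lowest located minimum. The path has a starting point of its own, the minimum at its reactant end. Counted from there, the step has a barrier above the minimum at the reactant end of the path, in electronic energy at ωB97M-V/def2-TZVP//B3LYP-D3(BJ)/def2-SVP in the gas phase that comes to 17.4 kcal/mol.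

Where does the step lead? The path ends with a reaction energy of 0.1 kcal/mol between the minima at the two ends of the path, in electronic energy at ωB97M-V/def2-TZVP//B3LYP-D3(BJ)/def2-SVP in the gas phase. It also carries a reaction energy of -0.3 kcal/mol between the minima at the two ends of the path, in electronic energy at B3LYP-D3(BJ)/def2-SVP in the gas phase.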